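The bond to be made in `C=[CH:3][O:8][CH2:7][O:9]C>>[O:8]=[CH2:7].C=[CH:3][O:9]C` is C3-O9, and the bonds to be broken are C3-O8 and C7-O9. Steps of two public data sets, computed anew, with the same pattern of forming, breaking and order-changing bonds between the same elements make up its class.

What is the reactant? `C=COCOC` is methoxymethyl vinyl ether, an open chain with no ring as drawn. Read from one end, it runs through a vinyl group, an oxygen, a methylene carbon, a second oxygen and a methyl group. It carries no formal charge, and neither product does.

What sits at each reacting atom? C3 is the inner carbon of the vinyl group: it bears one hydrogen, a double bond to the terminal methylene carbon, which has no label, and a single bond to O8. O8 bridges C3 and C7 and bears nothing else. C7 bears two hydrogens and stands between O8 and O9. O9 links C7 to the methyl group. The hydrogens, the carbon-carbon double bond and the methyl group stand outside the list of bonds that change.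

Which atoms make up the reacting core? At the saddle point, C3, O8, C7 and O9 form a ring of four atoms.

What is new in the products? The step gives two molecules, `[CH2:7]=[O:8]` and `C=[CH:3][O:9]C`. In formaldehyde, C7-O8 rises to a double bond, and C7 bears its two hydrogens and O8 alone. In methyl vinyl ether, the new bond is C3-O9: the vinyl group now stands on O9, which also bears the methyl group.

Barriers from the minimum at the reactant end of the path, in electronic energy, in the gas phase, on geometries optimised at B3LYP-D3(BJ)/def2-SVP.

The barrier of this step: 72.7 kcal/mol at M06-2X/def2-TZVP; 69.8 kcal/mol at ωB97M-V/def2-TZVP; the move, -2.9 kcal/mol. Its class, 112 steps computed alike, has a median of -3.6 kcal/mol for that change, with eight of ten from -5.0 kcal/mol to -2.8 kcal/mol: this step lies inside that span. Add the class's median to a barrier at M06-2X/def2-TZVP: in eight of ten or more of these steps the sum lay within 1.4 kcal/mol of the barrier at ωB97M-V/def2-TZVP; on a next step of the class allow for as much. This step's own sum, 69.1 kcal/mol, misses its barrier at ωB97M-V/def2-TZVP by 0.7 kcal/mol: within the allowance; without the median added the miss is 2.9 kcal/mol; this step is one of the 112 steps counted.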